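An isopropyl group sits directly on one reacting carbon of each molecule in `CC(C)[CH:3]=[C:1]=O.CC(C)[CH:6]=[C:2]=O>>CC(C)[C@@H:3]1[C:1](=O)[C@@H:6](C(C)C)[C:2]1=O`. As drawn, from left to right, this step is a [2+2] cycloaddition of two ketenes to a cyclobutane-1,3-dione. The two reactants are the same molecule, `CC(C)C=C=O`, and the labels tell its two copies apart. In one copy, C3 carries the isopropyl group and one hydrogen and is doubly bonded to C1; C1 bears no hydrogen and is also doubly bonded to an oxygen atom. The other copy has the same arrangement, with C6 in the place of C3 and C2 in the place of C1. Two bonds form, each joining the isopropyl-bearing carbon of one copy to the oxygen-bearing carbon of the other: C3-C2 is a new bond, and C1-C6 is a new bond. C3-C1 drops to a single bond, and C6-C2 drops to a single bond. The product is a four-membered ring with the atom sequence C3, C1, C6, C2, which places the carbonyl carbons C1 and C2 opposite each other. C3 and C6 are drawn with defined configurations. Barriers are told in electronic energy, at B3LYP-D3(BJ)/def2-SVP; each barrier stands above the separated molecules; the geometries are those optimised in the gas phase, and a solvent model enters by single-point energies on them. In the gas phase this step's barrier is 12.8 kcal/mol; in a conductor-like polarizable continuum model of toluene it is 9.8 kcal/mol, a shift of -3.0 kcal/mol with the change of medium. Looking at all 51 counted steps of this class, this change of medium moves the barrier by -2.5 kcal/mol in the median; -3.5 kcal/mol to -1.7 kcal/mol covers eight of ten steps; this step belongs to those counted and lies within that span. Where a further step of this class comes in, the barrier in the gas phase less 2.5 kcal/mol serves as the estimate of the one in the conductor-like model of toluene, plus or minus 1.0 kcal/mol, the farthest that the span runs from its median; the margin is as wide as the shift scatters in the class and says nothing of a model's accuracy. This step's barrier by the rule is 12.8 kcal/mol less 2.5 kcal/mol, which is 10.3 kcal/mol, while the conductor-like model of toluene gives 9.8 kcal/mol; the gap, 0.5 kcal/mol, lies inside the margin; the barrier in the gas phase, left as it is, lies 3.0 kcal/mol from the value computed in the conductor-like model of toluene.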